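`O=[S:8]1(=O)[CH2:1][C:7](Cl)=[CH:3][C@H:2]1c1ccccc1`

Notes to self, starting from the drawing. The reactant is a five-membered ring with one sulfur in it, and that sulfur carries two oxygens. S8 is bonded to two carbons, C1 and C2. C1 is a bare methylene with two hydrogens and no other group. C2 carries a phenyl group and one hydrogen, and it is the one stereocentre in the molecule. Next to C1 sits C7, which bears the chlorine. Next to C2 sits C3, a ring carbon with one hydrogen, and C3 and C7 are joined by the only double bond of the ring. The two carbons bonded to sulfur differ: one has the phenyl group, the other has nothing but hydrogens.

The step as drawn: `O=[S:8]1(=O)[CH2:1][C:7](Cl)=[CH:3][C@H:2]1c1ccccc1>>O=[S:8]=O.Cl[C:7](=[CH2:1])/[CH:3]=[CH:2]\c1ccccc1`. The step drawn here, read from left to right, is a cheletropic loss of sulfur dioxide from a 3-sulfolene to a diene.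

Reading the two sides against each other: C1-S8 and C2-S8 break, so sulfur leaves the ring with its two oxygens. C1-C7 rises to a double bond, C3-C2 rises to a double bond, and C7-C3 drops to a single bond. The chlorine stays on C7 and the phenyl group stays on C2.

What can be reasoned out before any energy is at hand? From the structures one would expect the two bonds to S8 to differ. The forecaster reasoned that the phenyl group should delocalize the radical or carbanion-like character developing at C2. It thought that C1 would get no such help. C2-S8 should therefore change before C1-S8. On the height of the climb, the forecaster assumed that the unsubstituted ring would need heavy heating. It expected the phenyl group at C2 to bring that barrier down noticeably. For the place of the transition state, the forecaster reasoned that two strong bonds would have to stretch considerably before the diene conjugation and the stability of free sulfur dioxide could be felt. It concluded that the transition state would be central. A single transition state and no intermediate were expected, and the path would then run in one stage.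

Conventions for what comes next: barriers are counted from the minimum at the reactant end of the path; unless something else is named they are given in electronic energy, in the gas phase, at B3LYP-D3(BJ)/def2-SVP. Also for these notes, by bond order is meant the Wiberg bond order in the IAO basis, by charge the IAO charge.

Now walk the path from the reactant end and keep an eye on sulfur and its two ring carbons. Take the two bonds to S8: at 1% of the stretch of the path in which the bonds change the electronic energy at B3LYP-D3(BJ)/def2-SVP in the gas phase is 5.0 kcal/mol above the minimum at the reactant end of the path, with C1-S8 at 1.85 Å (bond order 0.72), C2-S8 at 1.96 Å (0.63).

The next thing to look at is the top of the climb. Where does it lie? The transition state lies at 52% of the stretch of the path in which the bonds change. And what do the two bonds to S8 look like at that point? At 52% of the stretch of the path in which the bonds change the electronic energy at B3LYP-D3(BJ)/def2-SVP in the gas phase is 18.6 kcal/mol above the minimum at the reactant end of the path, with C1-S8 at 2.18 Å (bond order 0.43), C2-S8 at 2.53 Å (0.23).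

At 52% of that stretch the path is not yet at its end: the energy there lies 15.6 kcal/mol above the minimum at the product end of the path. Next comes a reaction energy in electronic energy between the minima at the two ends of the path at B3LYP-D3(BJ)/def2-SVP in the gas phase that comes to 3.0 kcal/mol.

What does the climb come to as a single number? The calculation gives an 18.6 kcal/mol barrier in electronic energy above the minimum at the reactant end of the path at B3LYP-D3(BJ)/def2-SVP in the gas phase. Right beside it stands a 34.1 kcal/mol barrier in electronic energy above the minimum at the reactant end of the path at ωB97M-V/def2-TZVP//B3LYP-D3(BJ)/def2-SVP in the gas phase. On the height of the climb, the blind forecast of 29.0 kcal/mol for the barrier in electronic energy above the minimum at the reactant end of the path at B3LYP-D3(BJ)/def2-SVP in the gas phase came out 10.4 kcal/mol too high. For the place of the saddle point on the path, the blind forecast that the transition state would be central holds: judged by how far the bond changes have come, the transition state is central.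

Do the two bonds to S8 change one after the other, or both at once? On the phenyl side, C2-S8 reaches half of its change at 40% of the stretch of the path in which the bonds change. On the methylene side, C1-S8 reaches half of its change at 56% of that stretch. Now the saddle point again, with both bonds in view. At the transition state, C2-S8 is further along than C1-S8. As to the sequence, the blind forecast that C2-S8 would change before C1-S8 along the path has the numbers leaning in its favour: they put C2-S8 ahead, though not by enough on every measure for a firm call.

One question remains, the shape of the whole path. The forecast that the path would run in one stage holds: along the path the bonds change in one stage. On the same geometries the more reliable ωB97M-V/def2-TZVP gives this step a reaction energy of +14.5 kcal/mol.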